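In `CO[C:4](C[CH:9](N)[C:1](=O)[OH:2])=[O:3]` the carbon C9 carries an amino group, a carboxylic acid group built on C1, and a methylene group that links it to the ester carbon C4. C4 bears a methoxy group and the carbonyl oxygen O3. The acid hydrogen H2 sits on O2. The products are `CO[C:4]1([OH:3])C[CH:9]1N` and `O=[C:1]=[O:2]`. Reading one side against the other gives the list of changes. C9-C1 breaks, and the acid carbon leaves as carbon dioxide. C9-C4 forms, and as C9 and C4 are already joined through the methylene carbon, a ring of three carbons closes in the product. O2-H2 breaks and O3-H2 forms, so the hydrogen passes from the acid to the former ester carbonyl oxygen, which ends as a hydroxyl group. C4-O3 drops to a single bond, and C1-O2 rises to a double bond. At the saddle point the reacting atoms C9, C1, O2, H2, O3 and C4 form a ring of six atoms.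

How high is the climb to this saddle point, and where does the product side lie? For what comes next, energies are given in electronic energy at B3LYP-D3(BJ)/def2-SVP in the gas phase, unless something else is named, and a barrier is counted from the minimum at the reactant end of the path. The saddle point and the minima on both sides were optimised at B3LYP-D3(BJ)/def2-SVP, and every other level is a single point on those geometries. For the geometry's own level the calculation gives a barrier of 61.8 kcal/mol in electronic energy above the minimum at the reactant end of the path at B3LYP-D3(BJ)/def2-SVP in the gas phase. For the two ends it gives a reaction energy of 28.0 kcal/mol in electronic energy between the minima at the two ends of the path at B3LYP-D3(BJ)/def2-SVP in the gas phase.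

How much do these numbers move when the level changes? The same functional and basis set with the dispersion term left out come next, and the calculation gives a barrier of 62.9 kcal/mol in electronic energy above the minimum at the reactant end of the path at B3LYP/def2-SVP//B3LYP-D3(BJ)/def2-SVP in the gas phase. Here going from B3LYP-D3(BJ)/def2-SVP to B3LYP/def2-SVP//B3LYP-D3(BJ)/def2-SVP, in electronic energy in the gas phase, raises the barrier, counted from the minimum at the reactant end of the path, by 1.1 kcal/mol. The product side comes out with a reaction energy of 26.0 kcal/mol in electronic energy between the minima at the two ends of the path at B3LYP/def2-SVP//B3LYP-D3(BJ)/def2-SVP in the gas phase.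

The next level changes both functional and basis set, and the calculation gives a barrier of 62.9 kcal/mol in electronic energy above the minimum at the reactant end of the path at M06-2X/def2-TZVP//B3LYP-D3(BJ)/def2-SVP in the gas phase. In this case going from B3LYP-D3(BJ)/def2-SVP to M06-2X/def2-TZVP//B3LYP-D3(BJ)/def2-SVP, in electronic energy in the gas phase, raises the barrier, counted from the minimum at the reactant end of the path, by 1.1 kcal/mol. It is paired with a reaction energy of 21.7 kcal/mol in electronic energy between the minima at the two ends of the path at M06-2X/def2-TZVP//B3LYP-D3(BJ)/def2-SVP in the gas phase.

The third functional keeps that basis set, and the calculation gives a barrier of 65.3 kcal/mol in electronic energy above the minimum at the reactant end of the path at ωB97M-V/def2-TZVP//B3LYP-D3(BJ)/def2-SVP in the gas phase. The two ends are separated by a reaction energy of 24.8 kcal/mol in electronic energy between the minima at the two ends of the path at ωB97M-V/def2-TZVP//B3LYP-D3(BJ)/def2-SVP in the gas phase. As for the barrier, going from B3LYP-D3(BJ)/def2-SVP to ωB97M-V/def2-TZVP//B3LYP-D3(BJ)/def2-SVP, in electronic energy in the gas phase, raises the barrier, counted from the minimum at the reactant end of the path, by 3.5 kcal/mol.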